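As drawn, `CCC[C@H:9]([CH:8]=[CH2:5])[O:4][C:7](C)=[CH2:6]` is an allyl vinyl ether. O4 joins two unsaturated fragments. On one side stands C9, which bears a propyl chain and the vinyl group made of C8 and C5. On the other side stands C7, which bears a methyl group and the terminal methylene C6. To reach `CCC/[CH:9]=[CH:8]/[CH2:5][CH2:6][C:7](C)=[O:4]`, C6-C5 forms and O4-C9 breaks. In the same step C7-O4 rises to a double bond and C9-C8 rises to a double bond. C6-C7 drops to a single bond, and C8-C5 drops to a single bond. The reacting atoms form a ring of six atoms at the transition state, in a chair shape.

The forecaster reasoned that the breaking carbon-oxygen bond would be weakened by the strength of the emerging carbonyl group. It thought that the methyl group on C7 and the alkyl group on C9 should each ease the reorganisation, so that the climb would lie slightly under the usual value for this type of rearrangement. For the reaction energy, the forecaster argued that trading an ether bond and an alkene for a carbonyl group and a carbon-carbon single bond should release energy. It expected the internal alkene of the product to add to that release.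

A convention is needed for the energies: the level is ωB97M-V/def2-TZVP//B3LYP-D3(BJ)/def2-SVP in the gas phase and the energies are given in electronic energy, unless something else is named; a barrier is counted from the reactant at its lowest located minimum. The saddle point then stands at a barrier of 30.4 kcal/mol in electronic energy above the reactant at its lowest located minimum at ωB97M-V/def2-TZVP//B3LYP-D3(BJ)/def2-SVP in the gas phase. On the height of this climb, the blind forecast of 29.0 kcal/mol for the barrier in electronic energy above the reactant at its lowest located minimum at ωB97M-V/def2-TZVP//B3LYP-D3(BJ)/def2-SVP in the gas phase was 1.4 kcal/mol too low, which counts as a hit. The blind forecast of -20.0 kcal/mol for the reaction energy in electronic energy between the separate, relaxed molecules of the two sides at ωB97M-V/def2-TZVP//B3LYP-D3(BJ)/def2-SVP in the gas phase was 0.7 kcal/mol too low, which counts as a hit.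

The same saddle point can be quoted in other kinds of energy. With the vibrational ground state included, going from electronic energy to electronic energy with zero-point energy at B3LYP-D3(BJ)/def2-SVP in the gas phase lowers the barrier, counted from the reactant at its lowest located minimum, by 1.1 kcal/mol. At the next stage, going from electronic energy to enthalpy at B3LYP-D3(BJ)/def2-SVP in the gas phase lowers the barrier, counted from the reactant at its lowest located minimum, by 1.5 kcal/mol. With the entropy term included, going from electronic energy to free energy (harmonic, 1 atm) at B3LYP-D3(BJ)/def2-SVP in the gas phase moves the barrier, counted from the reactant at its lowest located minimum, by 0.3 kcal/mol, which counts as about the same. The treatment of low modes after Grimme places each vibration's entropy between that of a harmonic oscillator and that of a free rotor, closer to the rotor the softer the vibration, while zero-point energy and enthalpy stay harmonic. Under that treatment, the calculation arrives at a barrier of 29.8 kcal/mol in free energy (low modes after Grimme, 1 M) above the reactant at its lowest located minimum at ωB97M-V/def2-TZVP//B3LYP-D3(BJ)/def2-SVP in the gas phase.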